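What can be read off the drawings alone? The two reactions as drawn are `C[Se@:3](=[O:1])[CH2:9][CH2:8]C1CCC1>>C[Se:3][OH:1].C1CC([CH:8]=[CH2:9])C1` for the cyclobutyl member and `CC(=O)N[CH2:8][CH2:9][Se@@:3](C)=[O:1]>>CC(=O)N[CH:8]=[CH2:9].C[Se:3][OH:1]` for the acetamido member. In both, selenium Se3 carries a methyl group and the oxygen O1, and it is joined to the methylene carbon C9. C9 is joined to C8, and C8 bears the hydrogen H8. The one group that varies sits on C8, an atom that loses a bond: a cyclobutyl ring attached through carbon in one member, an acetamido group attached through nitrogen in the other. The drawings also fix what must change: H8-O1 forms, H8-C8 and C9-Se3 break, Se3-O1 drops to a single bond, and C8-C9 rises to a double bond.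

What should a group on C8 do to such a step? The forecaster pictured the transfer of H8 running somewhat ahead of the loss of selenium, with negative character gathering on C8. The forecaster reasoned that the inductively withdrawing acetamido nitrogen would make H8 more acidic and would stabilise that charge. The forecaster expected the new double bond to be conjugated with the nitrogen lone pair and the amide carbonyl, with part of that stabilisation felt at the transition state. The forecaster judged that a simple alkyl group like cyclobutyl would neither acidify H8 nor stabilise the new alkene by conjugation. The forecaster concluded that the acetamido member should have the lower barrier, and it guessed a size for the gap.

The level is ωB97M-V/def2-TZVP//B3LYP-D3(BJ)/def2-SVP in the gas phase and the energies are given in electronic energy, unless something else is named; a barrier is counted from the reactant at its lowest located minimum. The blind forecast that the acetamido member would have the lower barrier does not hold: the barrier in electronic energy above the reactant at its lowest located minimum at ωB97M-V/def2-TZVP//B3LYP-D3(BJ)/def2-SVP in the gas phase for the cyclobutyl member, 26.9 kcal/mol, is lower than that for the acetamido member, 30.0 kcal/mol. For the size of the difference, the blind forecast of 2.5 kcal/mol for the gap by which the acetamido member would lie below the other, both barriers taken in electronic energy above the reactant at its lowest located minimum at ωB97M-V/def2-TZVP//B3LYP-D3(BJ)/def2-SVP in the gas phase, came out 5.6 kcal/mol too large.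

What has to be known next is the plain difference between the two barriers. In the calculation, the barrier in electronic energy above the reactant at its lowest located minimum at ωB97M-V/def2-TZVP//B3LYP-D3(BJ)/def2-SVP in the gas phase of the cyclobutyl member lies 3.1 kcal/mol below that of the acetamido member.

A difference in energy alone leaves the transition states unseen, so what do they look like? The varied group stands on C8. The bonds to ask about next are H8-C8 and H8-O1, which share H8, and then C9-Se3. The computed geometry has 1.31 Å for H8-O1 and 1.31 Å for H8-C8 and 2.50 Å for C9-Se3 at the transition state of the cyclobutyl member. Beside these stand 1.28 Å for H8-O1 and 1.34 Å for H8-C8 and 2.46 Å for C9-Se3 at the transition state of the acetamido member.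

Distances alone leave open how far each bond has come. Bond orders are Wiberg bond orders in the IAO basis, at B3LYP-D3(BJ)/def2-SVP. The two members are about the same in the H8-C8 distance, the share of its change in bond order that H8-O1 has made, the share of its change in bond order that H8-C8 has made and the share of its change in bond order that C9-Se3 has made, all at the transition state. Within each member, what is the balance among the bonds? At the transition state of the cyclobutyl member, H8-O1, H8-C8 and C9-Se3 are about equally far along. At the transition state of the acetamido member, H8-C8 and H8-O1 are about equally far along. The transition state is central in both members.

What of the bond to selenium, taken on its own? C9-Se3 at the transition state of the acetamido member, 2.46 Å, is shorter than that bond at the transition state of the cyclobutyl member, 2.50 Å.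

Where does each step end? The reaction energy in electronic energy between the separate, relaxed molecules of the two sides at ωB97M-V/def2-TZVP//B3LYP-D3(BJ)/def2-SVP in the gas phase for the acetamido member, 0.6 kcal/mol, is lower than that for the cyclobutyl member, 2.3 kcal/mol.

One more question remains: what do the barriers look like at the other level of the calculation? The barrier in electronic energy above the reactant at its lowest located minimum at B3LYP-D3(BJ)/def2-SVP in the gas phase for the acetamido member, 22.0 kcal/mol, is higher than that for the cyclobutyl member, 19.1 kcal/mol.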